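`C[c:3]1[nH][c:8](N)[cH:1][c:5]1O`

A methyl group sits on C3, an amino group on C8, a hydroxyl group on C5 and a hydrogen on C1 in the reactant of this step, `C[c:3]1[nH][c:8](N)[cH:1][c:5]1O>>C[C:3]12N[C@@:8]1(N)[CH:1]=[C:5]2O`. What is called its class here: steps of two public data sets, computed anew, whose bonds form, break and change in order between the same elements and in the same pattern as this one's. The reactant is a neutral pyrrole: a five-membered ring of C3, C5, C1, C8 and one nitrogen, with that nitrogen carrying a hydrogen and bonded to C3 and C8. In one Kekulé form of the ring, C5-C3 and C8-C1 are the double bonds and C5-C1 is the single bond between them. C3 and C8 each carry a substituent and have no hydrogen; C1 is the one ring carbon with a hydrogen. The step joins the two carbons that flank the nitrogen. C8-C3 forms, as a new bond across the ring. C5-C3 drops to a single bond, C8-C1 drops to a single bond, and C5-C1 rises to a double bond. The nitrogen keeps its hydrogen and its bonds to C3 and C8, and no atom enters or leaves, so the product is an isomer of the reactant. The product is bicyclic. A three-membered ring of C3, C8 and the nitrogen shares the new bond with a four-membered ring of C3, C5, C1 and C8, and that four-membered ring holds the double bond C5-C1. C3 now has four single bonds: to its methyl group, the nitrogen, C5 and C8. C8 has four single bonds, to its amino group, the nitrogen, C1 and C3, and is drawn as a stereocentre. C5 carries the hydroxyl group on the double bond, and C1 carries its hydrogen. Counted from the minimum at the reactant end of the path: electronic energies, gas phase, geometries from B3LYP-D3(BJ)/def2-SVP throughout. 82.0 kcal/mol at M06-2X/def2-TZVP, 81.1 kcal/mol at ωB97M-V/def2-TZVP: this step's barrier moves by -0.9 kcal/mol between the two. Its class, 60 steps computed alike, has a median of -1.2 kcal/mol for that change, with eight of ten from -1.9 kcal/mol to -0.7 kcal/mol: this step lies inside that span. For a next step of this class computed alike: add the class's median to the barrier at M06-2X/def2-TZVP and allow for 0.7 kcal/mol: in eight of ten or more of these steps the sum lay that near the barrier at ωB97M-V/def2-TZVP. For this step too the sum came within the allowance: 80.8 kcal/mol, 0.3 kcal/mol from its barrier at ωB97M-V/def2-TZVP; without the median added the miss is 0.9 kcal/mol; this step is itself among the 60 steps counted.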